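The path starts at the reactant end, where every bond still stands as drawn on the left of this reaction: `O=[S:7]1(=O)[CH2:3][CH:5]=[CH:4][C@H:9]1Cl>>O=[S:7]=O.Cl/[CH:9]=[CH:4]\[CH:5]=[CH2:3]`. As drawn, from left to right, this step is a cheletropic loss of sulfur dioxide from a 3-sulfolene to a diene.

What is the starting molecule? `O=[S:7]1(=O)[CH2:3][CH:5]=[CH:4][C@H:9]1Cl` is a single five-membered ring, built from S7, C3, C5, C4 and C9. S7 is the one heteroatom of the ring, and it carries two doubly bonded oxygens, which makes it a sulfonyl group. The other four ring atoms are carbons. Going round from sulfur, C3 is a methylene group, bonded to S7 and C5. C5 and C4 share the ring's double bond, and each holds one hydrogen. C9 closes the ring back to S7 and holds one hydrogen and one chlorine. It is the stereocentre of the drawn molecule.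

What comes apart? Sulfur leaves the ring with both of its oxygens and becomes `O=S=O`. The four carbons stay linked in their old sequence, as the open chain `C=C/C=C\Cl`.

Which bonds break? Two do, and both of them end at the sulfur: C3-S7 breaks, and C9-S7 breaks. No bond forms between atoms that were apart in the reactant. The ring is simply opened at S7 on both sides, and the carbon chain keeps all of its atoms.

What happens along the carbon chain? The double bond moves outward on both sides. C3-C5 rises to a double bond. C4-C9 rises to a double bond. C5-C4 drops to a single bond. In the product, C3 is a methylene end and C9 is a vinylic carbon, no longer a stereocentre. As drawn, the chlorine and C5 stand on the same side of C4-C9.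

What do the reacting atoms bear? The two carbons attached to S7 are different. C3 has two hydrogens and no other group. C9 has one hydrogen and the chlorine, which is the one substituent on the carbon skeleton. C5 and C4, next to them, hold one hydrogen each. The two oxygens stay on S7 from one end of the path to the other.

How far a bond has come means the share that it has made of its change in Wiberg bond order between the path's two ends; energies are electronic, at B3LYP-D3(BJ)/def2-SVP, in the gas phase, counted from the minimum at the reactant end of the path. The barrier comes to 20.1 kcal/mol, the reaction energy to -2.8 kcal/mol. The saddle point has C3-S7 at 2.28 Å (bond order 0.37) and C9-S7 at 2.39 Å (bond order 0.30).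

The 408 steps of its class, computed alike, have a median of 54% for how far the two breaking bonds have come at the saddle point, and eight of ten lie between 50% and 58%; here it is 54% on the mean: this step lies inside that span. These steps split at their median reaction energy, +1.1 kcal/mol: the half with the lower reaction energies has its saddle points at a median of 54%, the other half at 55%: within a point of each other: in this class the two halves do not part; this step is of the half with the lower reaction energies. Three classes, computed alike and ordered by their median reaction energies, each with that median and, behind it, the median of how far the bonds have come at its saddle points: 233 steps of the kind a 1,3-dipolar cycloaddition of a diazo compound to an alkyne: -44.0 kcal/mol, 27%; 614 steps of the kind a hetero-Diels-Alder reaction of a diene with a heterodienophile: -15.4 kcal/mol, 43%; this step's own class, 408 steps: +1.1 kcal/mol, 54%. In this step's class the bonds have come within 4 points of the class's median in eight of ten or more of the steps: so much to allow for on a next step of the class. On the same geometries the more reliable ωB97M-V/def2-TZVP gives this step a barrier of 35.0 kcal/mol. For steps of this kind ωB97M-V/def2-TZVP puts the reaction energy about 13 kcal/mol higher than B3LYP-D3(BJ)/def2-SVP does, which would make it about +10 kcal/mol for this step. In electronic energy the step is therefore uphill, not downhill. At ωB97M-V/def2-TZVP the median reaction energy for this step's class would be about +14 kcal/mol in place of +1.1 kcal/mol.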